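The question is how the step `C1CC1[N+:5](=[CH2:8])[O-:4].COC[N:2]=[CH2:3]>>COC[N:2]1[O:4][N:5](C2CC2)[CH2:8][CH2:3]1` runs from its structures to its barrier. How high is that barrier, and what do the two new bonds look like at the transition state?

The step drawn here, read from left to right, is a 1,3-dipolar cycloaddition of a nitrone to an imine. This way round is computed here as a rival to the other one; whether partners of these two kinds take it in an experiment is not said here.

Partner A is `[CH2:8]=[N+:5]([O-:4])C1CC1`, which bears O4, N5 and C8, and partner B is `[CH2:3]=[N:2]COC`, which bears N2 and C3. In partner A, N5 carries a formal positive charge, the cyclopropyl group, a double bond to C8 and a single bond to O4, which carries the formal negative charge. In partner B, N2 carries the methoxymethyl group and a double bond to C3. C8 and C3 are both methylene ends, with no group on either. The product `COC[N:2]1[CH2:3][CH2:8][N:5](C2CC2)[O:4]1` is a five-membered ring. Two bonds form, C8-C3 and O4-N2. C8-N5 drops to a single bond, and C3-N2 drops to a single bond.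

Do these changes come in one stage or in two? Along the path the bonds change in one stage. What does the saddle point look like? Its optimised structure has a single imaginary frequency of 421i cm-1, with C8-C3 at 1.86 Å and O4-N2 at 2.25 Å at the transition state. The ring then closes with C8-C3 at 1.55 Å at the product end of the path and O4-N2 at 1.54 Å.

For the progress of the bonds, by bond order is meant the Wiberg bond order in the IAO basis, by charge the IAO charge, at B3LYP-D3(BJ)/def2-SVP. How far has each bond come, and which one is ahead? C8-C3 has covered 60% of the way to its product bond order at the transition state, and O4-N2 has covered 35% of the way to its product bond order. Along the path O4-N2 lags behind C8-C3. Where does the saddle point lie between the two ends? The saddle point is central.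

Which partner gives electrons? Partner A has given up 0.10 e of charge at the transition state, and partner B has taken up 0.10 e of charge at the transition state.

What does it cost to bend each partner into shape? What follows is electronic energy at ωB97M-V/def2-TZVP on geometries from B3LYP-D3(BJ)/def2-SVP in the gas phase wherever nothing else is named, with each barrier counted from the separated molecules. The electronic distortion energy of partner A at B3LYP-D3(BJ)/def2-SVP in the gas phase, 18.8 kcal/mol, is larger than that of partner B, 13.1 kcal/mol. Against this stands an electronic interaction energy of -19.9 kcal/mol between the two distorted partners at the transition state at B3LYP-D3(BJ)/def2-SVP in the gas phase.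

How high is the barrier then? The calculation gives a barrier of 19.1 kcal/mol in electronic energy above the separated molecules at ωB97M-V/def2-TZVP//B3LYP-D3(BJ)/def2-SVP in the gas phase. And where does the step end? It ends with a -3.4 kcal/mol reaction energy in electronic energy between the separate, relaxed molecules of the two sides at ωB97M-V/def2-TZVP//B3LYP-D3(BJ)/def2-SVP in the gas phase.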